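How do I read which bonds have to be made and broken in `Fc1cccc([C:6]([CH:7]=[C:4]=[O:9])=[O:10])c1.C[C:8]#[C:3]C>>C[c:8]1[o:10][c:6](-c2cccc(F)c2)[cH:7][c:4](=[O:9])[c:3]1C`, and how firm is a barrier for this step?

As drawn, from left to right, this step is a [4+2] cycloaddition of an alpha-oxoketene with an alkyne to a 4H-pyran-4-one. Two bonds form in it, O10-C8 and C4-C3, and none breaks; every other change is a change of bond order between atoms that stay joined.

Walk along the left-hand molecule, the alpha-oxoketene `[O:9]=[C:4]=[CH:7][C:6](=[O:10])c1cccc(F)c1`. A phenyl ring carries a fluorine atom meta to the point where C6 is attached. C6 is a ketone carbon, doubly bonded to O10. Its other neighbour is C7, a carbon with one hydrogen, and C7 is doubly bonded to C4, which in turn is doubly bonded to O9: the three atoms C7, C4 and O9 make up the ketene. The other molecule, `C[C:8]#[C:3]C`, is the alkyne, a triple bond C8-C3 with one methyl group on each carbon.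

The chain O10, C6, C7, C4 has an oxygen at one end and the ketene carbon at the other, and these two ends take up the alkyne: O10 joins C8, and C4 joins C3. Along the chain, O10-C6 drops to a single bond, C6-C7 rises to a double bond and C7-C4 drops to a single bond, while C8-C3 becomes a double bond.

The product `C[c:8]1[o:10][c:6](-c2cccc(F)c2)[cH:7][c:4](=[O:9])[c:3]1C` has one new ring of six atoms, with O10 as its ring oxygen; C6 bears the fluorophenyl ring, C4 bears the carbonyl oxygen O9, and C3 and C8 bear one methyl group each.

The geometries come from B3LYP-D3(BJ)/def2-SVP; the barriers, electronic energies in the gas phase, count from the separated molecules. The barrier of this step: 20.0 kcal/mol at B3LYP/def2-SVP; 13.1 kcal/mol at B3LYP-D3(BJ)/def2-SVP; the move, -6.9 kcal/mol. That move has a median of -6.0 kcal/mol in its class (127 steps computed alike) and runs from -6.9 kcal/mol to -5.2 kcal/mol in eight of ten: this step lies at the lower edge of that span. The barrier at B3LYP/def2-SVP with the class's median added came within 0.9 kcal/mol of the barrier at B3LYP-D3(BJ)/def2-SVP in eight of ten or more of these steps: allow for as much on a next step of the class. For this step the sum is 14.0 kcal/mol and the barrier at B3LYP-D3(BJ)/def2-SVP 13.1 kcal/mol: 0.9 kcal/mol apart, within the allowance; taken as it is, the barrier at B3LYP/def2-SVP misses that at B3LYP-D3(BJ)/def2-SVP by 6.9 kcal/mol; this step is one of the 127 steps counted. On the same geometries the more reliable ωB97M-V/def2-TZVP gives this step a barrier of 20.7 kcal/mol.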